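What does it take to carry `Cc1cccc(=[S:7])[nH:5]1.[OH2:4]>>Cc1cccc([SH:7])[n:5]1.[OH2:4]` over its transition state? The step drawn here, read from left to right, is a tautomerisation by a 1,3-proton shift over one relay molecule. Partner A is `Cc1cccc(=[S:7])[nH:5]1`, which bears H5, N5 and S7, and partner B is `[OH2:4]`, which bears H4 and O4. Partner A is a six-membered ring with a methyl group on it. N5 stands between the carbon bearing that methyl group and the carbon bearing S7, and it carries H5. In partner B, O4 carries H4. Reading the two sides of the drawing, two bonds form, H5-O4 and S7-H4, and two break, H5-N5 and O4-H4. H5 thus goes from N5 to O4, and H4 goes from O4 to S7. Do these two shifts pass over one saddle point, or does the path stop at an intermediate between them? The path runs in one stage.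

How long are the four bonds at that saddle point? The two that break start with H5-N5 measuring 1.03 Å at the reactant end of the path and O4-H4 measuring 0.98 Å. The optimised transition state has 1.08 Å for H5-O4 and 1.65 Å for S7-H4 and 1.49 Å for H5-N5 and 1.23 Å for O4-H4 at the transition state. It also has a single imaginary frequency of 1160i cm-1. Which bonds carry the stretching in that mode? S7-H4 makes up 44% of the stretching of the four forming and breaking bonds in the imaginary mode, and O4-H4 makes up 44% of the stretching of the four forming and breaking bonds in the imaginary mode.

Charges are IAO charges and bond orders are Wiberg bond orders in the IAO basis, at B3LYP-D3(BJ)/ma-def2-SVP (with p functions on hydrogen). How far has each bond come along its change? For the shift of H5, H5-O4 has covered 74% of the way to its product bond order at the transition state, and H5-N5 has covered 75% of the way to its product bond order. At the transition state, H5-N5 and H5-O4 are about equally far along, and along the path H5-O4 and H5-N5 change together. For the shift of H4, S7-H4 has covered 48% of the way to its product bond order at the transition state, and O4-H4 has covered 47% of the way to its product bond order. At the transition state, S7-H4 is less advanced than H5-N5. Where between the two ends does the saddle point lie? On average the four forming and breaking bonds stand at 61% of their change in bond order at the transition state, and the transition state is late. Does charge pass between the partners? The transition state has a net charge of -0.01 e on partner A at the transition state and a net charge of 0.01 e on partner B at the transition state.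

Energies are given in enthalpy at ωB97X-D/def2-TZVP//B3LYP-D3(BJ)/ma-def2-SVP (with p functions on hydrogen) in a conductor-like polarizable continuum model of water, unless something else is named, and a barrier is counted from the complex of the two partners; the geometries were optimised in that medium too. What does it cost, in electronic energy, to bend each partner into shape? The electronic distortion energy of partner A at B3LYP-D3(BJ)/ma-def2-SVP (with p functions on hydrogen) in a conductor-like polarizable continuum model of water, 48.2 kcal/mol, is larger than that of partner B, 24.0 kcal/mol. Between the two bent partners, the calculation finds an electronic interaction energy of -59.4 kcal/mol between the two distorted partners at the transition state at B3LYP-D3(BJ)/ma-def2-SVP (with p functions on hydrogen) in a conductor-like polarizable continuum model of water. How high is the step itself? It has a 15.3 kcal/mol barrier at ωB97X-D/def2-TZVP//B3LYP-D3(BJ)/ma-def2-SVP (with p functions on hydrogen) in a conductor-like polarizable continuum model of water, in enthalpy, above the complex of the two partners. And where does it end? The path closes with a 7.0 kcal/mol reaction energy at ωB97X-D/def2-TZVP//B3LYP-D3(BJ)/ma-def2-SVP (with p functions on hydrogen) in a conductor-like polarizable continuum model of water, in enthalpy, between the minima at the two ends of the path.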